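Look with me at the ring of five reacting atoms at the saddle point of this step, `C/[N+:2]([O-:6])=[CH:8]/C1CC1.C/[CH:9]=[CH:3]\CC#N>>C[N:2]1[O:6][C@H:3](CC#N)[C@H:9](C)[C@H:8]1C1CC1`. Which atoms are they? Going round, you meet O6, N2, C8, C9 and C3.

The step drawn here, read from left to right, is a 1,3-dipolar cycloaddition of a nitrone to an alkene.

Now read the drawing. What stands on each atom? N2 carries a methyl group and C8 a cyclopropyl group. On the other partner, C9 carries a methyl group and C3 a methylene bearing the cyano group. Which bonds have to change? Two bonds form, C8-C9 and O6-C3. C8-N2 drops to a single bond, and C9-C3 drops to a single bond. The saddle point you are looking at is the endo one, with the methyl group on the alkene as the reference group.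

Where does the geometry come from? The saddle point and the minima on both sides were optimised at B3LYP-D3(BJ)/def2-SVP. Every other level in this case is a single point on those geometries. That leaves two open questions for you. How high is the barrier at the level of the geometry, and what does each other level make of this same saddle point?

One convention comes before any number: energies are given in electronic energy at B3LYP-D3(BJ)/def2-SVP in the gas phase and a barrier is counted from the separated molecules, unless something else is named.

Take the shifts before the barriers. What is the dispersion term worth here? At B3LYP-D3(BJ)/def2-SVP, in electronic energy, the D3(BJ) dispersion term lowers the barrier, counted from the separated molecules, by 11.2 kcal/mol. What happens on the same basis set at another level? Going from B3LYP-D3(BJ)/def2-SVP to ωB97X-D/def2-SVP//B3LYP-D3(BJ)/def2-SVP, in electronic energy in the gas phase, raises the barrier, counted from the separated molecules, by 1.7 kcal/mol. And when the basis set changes as well? Going from B3LYP-D3(BJ)/def2-SVP to M06-2X/6-311+G(d,p)//B3LYP-D3(BJ)/def2-SVP, in electronic energy in the gas phase, raises the barrier, counted from the separated molecules, by 4.7 kcal/mol.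

Now for the barriers themselves, which you can take in the same order. The calculation gives a 9.8 kcal/mol barrier at B3LYP-D3(BJ)/def2-SVP in the gas phase, in electronic energy, above the separated molecules. Set beside it, you have a 21.0 kcal/mol barrier at B3LYP/def2-SVP//B3LYP-D3(BJ)/def2-SVP in the gas phase, in electronic energy, above the separated molecules. Next comes an 11.5 kcal/mol barrier at ωB97X-D/def2-SVP//B3LYP-D3(BJ)/def2-SVP in the gas phase, in electronic energy, above the separated molecules. The computed value that closes the series is a 14.5 kcal/mol barrier at M06-2X/6-311+G(d,p)//B3LYP-D3(BJ)/def2-SVP in the gas phase, in electronic energy, above the separated molecules.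

What about the two ends of the step, the starting molecules and the product `C[C@@H]1[C@@H](C2CC2)N(C)O[C@@H]1CC#N`? Keep the same order of levels. You begin with a -29.9 kcal/mol reaction energy at B3LYP-D3(BJ)/def2-SVP in the gas phase, in electronic energy, between the separate, relaxed molecules of the two sides. Beside it stands a -20.4 kcal/mol reaction energy at B3LYP/def2-SVP//B3LYP-D3(BJ)/def2-SVP in the gas phase, in electronic energy, between the separate, relaxed molecules of the two sides. Then you have a -37.5 kcal/mol reaction energy at ωB97X-D/def2-SVP//B3LYP-D3(BJ)/def2-SVP in the gas phase, in electronic energy, between the separate, relaxed molecules of the two sides. The series ends with a -34.9 kcal/mol reaction energy at M06-2X/6-311+G(d,p)//B3LYP-D3(BJ)/def2-SVP in the gas phase, in electronic energy, between the separate, relaxed molecules of the two sides.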